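Three drawn bonds have to change in `C[S@:9](=[O:2])[C:4](C)(CC(F)(F)F)[CH3:8]>>C[S:9][OH:2].C[C:4](CC(F)(F)F)=[CH2:8]`: H8-O2 forms, while H8-C8 and C4-S9 break. As drawn, from left to right, this step is a sulfoxide syn elimination. The reactant is a sulfoxide whose sulfur, S9, is a stereocentre as drawn and carries a methyl group, the doubly bonded oxygen O2 and the carbon C4. Beyond S9, C4 bears three carbon substituents: a methyl group, a trifluoroethyl chain attached through its methylene carbon, and the methyl carbon C8. H8 is one of the three hydrogens on C8. The atoms at the reacting centres are linked in the sequence O2, S9, C4, C8, H8. Two molecules result from the step. One is methanesulfenic acid, `C[S:9][OH:2]`, in which S9 holds single bonds to its methyl group and to O2, and O2 bears the former H8. The other is the alkene `[CH2:8]=[C:4](C)CC(F)(F)F`. There C8-C4 rises to a double bond, with C8 as a methylene end. Both barriers are electronic energies in the gas phase, counted from the reactant at its lowest located minimum, on geometries from B3LYP-D3(BJ)/def2-SVP. Between B3LYP/def2-SVP and B3LYP-D3(BJ)/def2-SVP this step's barrier moves by +1.1 kcal/mol: from 21.3 kcal/mol to 22.4 kcal/mol. In its class 121 steps are computed alike, median move +1.0 kcal/mol; the middle eight tenths reach from +0.1 kcal/mol to +2.1 kcal/mol: this step lies inside that span. The class moves by +1.0 kcal/mol in the median, by less than its allowance; on a single step the median may help or not; the barrier at B3LYP-D3(BJ)/def2-SVP of a next step computed alike is estimated by its barrier at B3LYP/def2-SVP with the class's median added, give or take 1.1 kcal/mol: of the steps counted, eight of ten or more bear that out. With nothing added this step's barriers at B3LYP/def2-SVP and at B3LYP-D3(BJ)/def2-SVP lie 1.1 kcal/mol apart; once the median is added the distance is 0.1 kcal/mol (the sum: 22.3 kcal/mol): within the allowance. None of the 121 steps counted is this step. B3LYP-D3(BJ)/def2-SVP puts this step's barrier too low: on the same geometries ωB97M-V/def2-TZVP gives 34.7 kcal/mol.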